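Two bonds change in `c1c(nc2c(nc(N)nc2[n:5]1)O)C#Cc1ccccc1.[CH3:7][Br:1]>>c1(O)nc(N)nc2c1nc(C#Cc1ccccc1)c[n+:5]2[CH3:7].[Br-:1]`: N5-C7 forms and C7-Br1 breaks. The change drawn is an SN2 attack on an alkyl halide by the ring nitrogen of a pyridine-type heteroarene.

What surrounds the reacting atoms? N5 is a ring nitrogen of the substrate, and as drawn it carries no hydrogen and no substituent. One of its ring neighbours is a carbon shared by the two fused rings; the other is a ring carbon with a single hydrogen, and the carbon beyond that one bears the alkyne with its phenyl ring. The amino and hydroxyl groups stand on the other ring, and they appear unchanged on both sides, as does the alkyne. C7 is the carbon of the bromomethane: three hydrogens and Br1 sit on it. In the product N5 is cationic and bonded to C7, which has kept its three hydrogens, and Br1 is a bromide anion.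

From which side does N5 meet C7? One angle at the saddle point answers this. The computed structure has N5-C7-Br1 at 178° at the saddle point.

How long are the two reacting bonds in that structure? Two reference distances frame the question: a C7-Br1 distance of 1.95 Å at the path's start and an N5-C7 distance of 1.48 Å in the path's last minimum. Against these, the calculation has lengths of 1.86 Å for N5-C7 and 2.54 Å for C7-Br1 at the saddle point.

What do the bond orders say about the same two bonds? Here GFN2-xTB gave both the charges and the Wiberg bond orders. The two bonds carry a bond order of 0.52 for N5-C7 at the saddle point and a bond order of 0.38 for C7-Br1.

Which partner gives electrons to the other? The substrate has given up charge at the transition state, and the bromomethane has taken up charge at the saddle point.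

How high is this saddle point? The scale is gas-phase electronic energy, from the separated molecules, unless said otherwise. The source of the energies and coordinates is OrbMol v2 (a neural network potential). The calculation gives this step a 29.9 kcal/mol barrier. One initial conformer lies behind the barrier. The potential mimics ωB97M-V with def2-TZVPD.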